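In `C[N+:1](C)([O-:2])[CH2:7][CH2:4]C(F)(F)C(F)(F)F>>C[N:1](C)[OH:2].FC(F)(F)C(F)(F)[CH:4]=[CH2:7]`, H4-O2 has to be made, and H4-C4 and C7-N1 have to be broken. As drawn, from left to right, this step is a Cope elimination. The starting material, `C[N+:1](C)([O-:2])[CH2:7][CH2:4]C(F)(F)C(F)(F)F`, is an amine oxide, neutral overall, with a formal positive charge on N1 and a formal negative charge on O2. N1 carries two methyl groups as well as O2 and the chain carbon C7. C7 is a methylene group joined to C4, and C4 is a methylene group that holds H4 and a pentafluoroethyl group. The oxygen that takes H4 is bonded to the nitrogen that lets go of C7, and H4 stands on the carbon next to C7, all within this one molecule. C4-C7 rises to a double bond, and that gives `[CH2:7]=[CH:4]C(F)(F)C(F)(F)F`, an alkene with C7 as its terminal methylene and the pentafluoroethyl group on C4. The other product is `C[N:1](C)[OH:2]`, a neutral hydroxylamine in which O2 bears the former H4 and N1 carries no formal charge. The geometries come from B3LYP-D3(BJ)/def2-SVP; the barriers, electronic energies in the gas phase, count from the reactant at its lowest located minimum. This step's barrier reads 13.2 kcal/mol at B3LYP-D3(BJ)/def2-SVP and 17.3 kcal/mol at B3LYP-D3(BJ)/def2-TZVP, a move by +4.1 kcal/mol. In its class, 58 steps computed alike, the same change comes to +2.9 kcal/mol in the median and to between +1.7 kcal/mol and +3.7 kcal/mol in eight of ten: this step lies over the upper end of that span. For a next step of this class computed alike: add the class's median to the barrier at B3LYP-D3(BJ)/def2-SVP and allow for 1.2 kcal/mol: in eight of ten or more of these steps the sum lay that near the barrier at B3LYP-D3(BJ)/def2-TZVP. This step's own two misses: 4.1 kcal/mol with nothing added, 1.2 kcal/mol with the median added (16.1 kcal/mol against 17.3 kcal/mol); the second is within the allowance; the allowance is the greater distance from the median to an end of the span, so a step past the end nearer the median may still lie within it. This step belongs to the 58 steps counted.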